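A forecaster looking at this step had the two structures, the bonds that change, the level and the medium to go on, and it had no number from the calculation. Drawn out, the reaction is `C(CCCCCCC)[C@@H]1[N:3](C)C[C@H]([C@H]([C@@H]1O)O)O.[CH3:9][Br:1]>>C([C@H]1[C@@H](O)[C@@H]([C@H](O)C[N+:3]1([CH3:9])C)O)CCCCCCC.[Br-:1]`. What happens here is a halide displacement at carbon by a tertiary amine. The substrate is a six-membered ring that bears three hydroxyl groups and an octyl chain. Its ring nitrogen N3 also carries a methyl group, and in the product a second methyl group, C9, stands on it with a formal positive charge. N3-C9 forms and C9-Br1 breaks, and bromide remains as the anion.

From the structures alone, the forecaster reasoned that two neutral partners parting into opposite charges would need a strongly polar transition state. It reasoned that N3 would be a good nucleophile, since three alkyl substituents should stabilise positive charge. It judged bromide a good leaving group, and it expected these two features to moderate the barrier. The forecaster thought that the ring carbon bearing the octyl chain and the N-methyl group would obstruct the attack of N3, which should raise the barrier somewhat. The hydroxyl groups were expected to reduce the nucleophilicity of N3 slightly. The forecaster expected C9-Br1 to stretch well beyond its normal length, since the growing charges would need paying for by the new bond. It expected N3-C9 to stay clearly longer than a finished bond, and it thought the surroundings of the nitrogen would lengthen it a little more.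

A neural network potential named OrbMol v2 gave both geometries and energies. The measure is gas-phase electronic energy, from the partners' complex, unless noted. The step comes out with a barrier of 24.6 kcal/mol. The blind forecast of 19.0 kcal/mol for the barrier proved 5.6 kcal/mol too low. The path was traced from one initial conformer.

GFN2-xTB provided both the charges and the Wiberg bond orders. The two changing bonds show an N3-C9 bond order of 0.39 at the transition state and a C9-Br1 bond order of 0.55. Between the partners, the substrate has given up charge at the transition state, and the bromomethane has taken up charge at the saddle point.

For the breaking bond, the computation returns a C9-Br1 separation of 1.94 Å in the path's first minimum and C9-Br1 measuring 2.47 Å in the transition state. The forecast of 2.48 Å for C9-Br1 came out 0.01 Å too long. For the forming bond, the optimised structures have N3-C9 at 1.50 Å in the path's last minimum and N3-C9 measuring 1.94 Å at the saddle. The forecast of 2.10 Å for N3-C9 was 0.16 Å too long. The potential was trained to match ωB97M-V with def2-TZVPD.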